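`FC(F)(F)[C:4]#[N+:5][O-:2].C/[N:6]=[CH:9]/CC(F)(F)F`

The ring in which the bonds change has five atoms, O2, N5, C4, N6 and C9, and it is assembled in the reaction `FC(F)(F)[C:4]#[N+:5][O-:2].C/[N:6]=[CH:9]/CC(F)(F)F>>C[N:6]1[C:4](C(F)(F)F)=[N:5][O:2][C@H:9]1CC(F)(F)F`. The step drawn here, read from left to right, is a 1,3-dipolar cycloaddition of a nitrile oxide to an imine. Partner A is `[O-:2][N+:5]#[C:4]C(F)(F)F`, which bears O2, C4 and N5, and partner B is `C/[N:6]=[CH:9]/CC(F)(F)F`, which bears N6 and C9. In partner A, C4 carries a trifluoromethyl group and is triply bonded to N5, which bears the formal positive charge; O2, singly bonded to N5, bears the formal negative charge. In partner B, N6 carries a methyl group and is doubly bonded to C9, which carries a hydrogen and a methylene group capped by a trifluoromethyl group. Two bonds form, C4-N6 and O2-C9. The product `C[N:6]1[C:4](C(F)(F)F)=[N:5][O:2][C@H:9]1CC(F)(F)F` holds a five-membered ring. In it, N6-C9 has dropped to a single bond and C4-N5 to a double bond. Do the two new bonds grow at one pace, or has one of them come further at the saddle point? Where on the path does that point lie? Which partner gives electrons, and what does it cost to bend each partner into shape?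

The optimised transition state has lengths of 1.93 Å for C4-N6 and 3.02 Å for O2-C9 at the transition state. The product end of the path has a C4-N6 distance of 1.38 Å at the product end of the path and an O2-C9 distance of 1.44 Å. By bond order is meant the Wiberg bond order in the IAO basis, by charge the IAO charge, at B3LYP-D3(BJ)/def2-SVP. The bond order of C4-N6 at the transition state, 0.37, is larger than that of O2-C9, 0.07. In terms of progress, C4-N6 has made 33% of its change in bond order at the transition state, while O2-C9 has made 7% of its change in bond order. C4-N6 is further along than O2-C9 at the transition state, and the calculation gives a synchronicity of 0.37 at the transition state. Next come the bonds already drawn in the two partners: the saddle point has a bond order of 2.02 for C4-N5 at the transition state, a bond order of 1.80 for N6-C9 and a bond order of 1.43 for O2-N5. On average the two forming bonds stand at 20% of their change in bond order, and this is an early transition state.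

Which way does charge flow? Partner B has given up 0.24 e of charge at the transition state, and partner A has taken up 0.24 e of charge at the transition state. For N6, the reactant end has -0.27 e on N6 at the reactant end of the path, and the transition state has -0.15 e on N6 at the transition state. Among the frontier orbitals, the gap from the HOMO of partner A to the LUMO of partner B at B3LYP-D3(BJ)/def2-SVP, 7.8 eV, is larger than the gap from the HOMO of partner B to the LUMO of partner A at B3LYP-D3(BJ)/def2-SVP, 6.3 eV.

The last questions concern energy: how high is the barrier, and where does the step end? What follows is electronic energy at ωB97X-D/def2-SVP on geometries from B3LYP-D3(BJ)/def2-SVP in the gas phase wherever nothing else is named, with each barrier counted from the separated molecules. The calculation gives a barrier of 5.9 kcal/mol in electronic energy above the separated molecules at ωB97X-D/def2-SVP//B3LYP-D3(BJ)/def2-SVP in the gas phase. Bending the partners into shape has its price: the electronic distortion energy of partner A at B3LYP-D3(BJ)/def2-SVP in the gas phase, 16.5 kcal/mol, is larger than that of partner B, 0.8 kcal/mol. Set against this cost stands an electronic interaction energy of -14.1 kcal/mol between the two distorted partners at the transition state at B3LYP-D3(BJ)/def2-SVP in the gas phase. The step ends with a reaction energy of -51.5 kcal/mol in electronic energy between the separate, relaxed molecules of the two sides at ωB97X-D/def2-SVP//B3LYP-D3(BJ)/def2-SVP in the gas phase.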